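In `N[CH2:5][O:3][CH:2]=O` the carbon C5 carries an amino group, the hydrogen H5 and the oxygen O3. O3 links C5 to the formyl carbon C2, which bears a carbonyl oxygen of its own. The products are `N[CH:5]=[O:3]` and `O=[CH2:2]`. To get there, H5 must cross from C5 to C2. C2-H5 forms, C5-H5 breaks and C2-O3 breaks, while C5-O3 rises to a double bond. The reacting atoms C5, H5, C2 and O3 close a ring of four atoms at the transition state.

What would one expect from these structures alone? The forecaster reasoned that H5 would leave C5 with its bonding pair. It reasoned that the nitrogen lone pair would support the electron deficiency then developing on C5. The forecaster pictured C2 as a good acceptor for this hydrogen, and it thought that the arriving density would flow onto the outer oxygen. Because both ends could carry their charge, the forecaster expected C2-H5 to change before C2-O3. It expected a single stage with no intermediate on the way. The small ring and a transfer between two carbons should make the step costly, and the forecaster thought that the two substituents would bring the cost down somewhat. The transition state was expected to be central.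

The calculated path can now be followed from the reactant end. Two conventions apply throughout: barriers are counted from the minimum at the reactant end of the path; unless something else is named they are given in electronic energy, in the gas phase, at B3LYP-D3(BJ)/def2-SVP, and charges are IAO charges and bond orders are Wiberg bond orders in the IAO basis.

The place to begin is the start of the stretch, with attention to the distance between H5 and the formyl carbon and to the two bonds that are to be given up. In the calculation, 2% into the stretch of the path in which the bonds change, the electronic energy at B3LYP-D3(BJ)/def2-SVP in the gas phase stands at 16.8 kcal/mol above the minimum at the reactant end of the path; C2-H5 is 2.23 Å long (bond order 0.00), C5-H5 is 1.11 Å long (0.93), C2-O3 is 1.36 Å long (0.99).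

Where does the top of the path lie? According to the computed profile, the transition state lies at 62% of the stretch of the path in which the bonds change. With regard to this position, the blind forecast that the transition state would be central holds: judged by how far the bond changes have come, the transition state is central. The saddle point corresponds to a barrier in electronic energy above the minimum at the reactant end of the path at B3LYP-D3(BJ)/def2-SVP in the gas phase that comes to 58.0 kcal/mol. A single-point energy on the same geometry yields a barrier in electronic energy above the minimum at the reactant end of the path at ωB97M-V/def2-TZVP//B3LYP-D3(BJ)/def2-SVP in the gas phase that comes to 61.8 kcal/mol. On the height of the barrier, the blind forecast of 43.0 kcal/mol for the barrier in electronic energy above the minimum at the reactant end of the path at B3LYP-D3(BJ)/def2-SVP in the gas phase came out 15.0 kcal/mol too low.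

Beyond the saddle point the question is where H5 now stands between its two carbons and what remains of the ester link. On the product side, 74% into the stretch of the path in which the bonds change, the electronic energy at B3LYP-D3(BJ)/def2-SVP in the gas phase stands at 50.1 kcal/mol above the minimum at the reactant end of the path; C2-H5 is 1.18 Å long (bond order 0.76), C5-H5 is 1.79 Å long (0.10), C2-O3 is 1.70 Å long (0.43).

How are the bond changes distributed over the path? The blind forecast that the path would run in one stage holds: along the path the bonds change in one stage. For the two bonds to the migrating hydrogen, the computed bond orders show that along the path C5-H5 and C2-H5 change together. The remaining question concerns the new bond to H5 and the ester link. At the saddle point, C2-H5 and C2-O3 are about equally far along at the transition state. Concerning their sequence, the blind forecast that C2-H5 would change before C2-O3 along the path has the numbers leaning in its favour: the bond orders beyond the saddle point put C2-H5 ahead, though it does not lead by enough on every measure for a firm call.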